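Look at the left side of `C[C@H:4]1[CH:5]=[C:8](c2ncco2)[CH2:7][C:3](=O)[O:9]1>>C/[CH:4]=[CH:5]/[C:8](c1ncco1)=[CH2:7].O=[C:3]=[O:9]`: a six-membered ring with one oxygen, O9, in it. C4 carries a methyl group and a hydrogen and is bonded to O9. C3 carries the carbonyl oxygen and is the other neighbour of O9, so the ring holds an ester group. C8 carries a five-membered ring with one nitrogen and one oxygen, and C8 is doubly bonded to C5. C7 is a methylene group between C8 and C3.

The step drawn here, read from left to right, is a retro-hetero-Diels-Alder loss of carbon dioxide from a 3,6-dihydro-2-pyranone to a diene.

Read across the arrow, the drawing asks for two bonds to break, C7-C3 and C4-O9. C7-C8 rises to a double bond, C5-C4 rises to a double bond, and O9-C3 rises to a double bond, which leaves carbon dioxide. C8-C5 drops to a single bond. The methyl group ends up on the new alkene at C4, and the five-membered ring stays on C8, now part of the diene.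

The saddle point and the minima on both sides were optimised at B3LYP-D3(BJ)/def2-SVP; every other level here is a single point on those optimised structures. How high is the barrier to pulling out carbon dioxide? And how far does that height differ at B3LYP/6-31G(d) and at M06-2X/def2-TZVP?

Throughout, barriers are counted from the reactant at its lowest located minimum; unless something else is named they are given in electronic energy, in the gas phase, at B3LYP-D3(BJ)/def2-SVP. Begin with the shifts, taken from the geometry's own level. Set against B3LYP-D3(BJ)/def2-SVP, B3LYP/6-31G(d)//B3LYP-D3(BJ)/def2-SVP moves the barrier, counted from the reactant at its lowest located minimum, by 0.3 kcal/mol, which counts as about the same, both in electronic energy in the gas phase. The remaining single point is the next to ask about. Set against B3LYP-D3(BJ)/def2-SVP, M06-2X/def2-TZVP//B3LYP-D3(BJ)/def2-SVP raises the barrier, counted from the reactant at its lowest located minimum, by 8.0 kcal/mol, both in electronic energy in the gas phase.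

With both shifts in place, the barriers themselves can be read level by level. For the loss of carbon dioxide from this ring, with the saddle point and the minima on both sides kept as optimised at B3LYP-D3(BJ)/def2-SVP, the barrier in electronic energy above the reactant at its lowest located minimum in the gas phase comes to 34.8 kcal/mol at B3LYP-D3(BJ)/def2-SVP, 34.5 kcal/mol at B3LYP/6-31G(d) and 42.8 kcal/mol at M06-2X/def2-TZVP.

Now the two sides of the arrow as separate molecules: the ring on the left, and on the right the diene `C=C(/C=C/C)c1ncco1` with `O=C=O`. What does the balance between them come to at each level? The calculation gives a 5.0 kcal/mol reaction energy in electronic energy between the separate, relaxed molecules of the two sides at B3LYP-D3(BJ)/def2-SVP in the gas phase. Next comes a 1.6 kcal/mol reaction energy in electronic energy between the separate, relaxed molecules of the two sides at B3LYP/6-31G(d)//B3LYP-D3(BJ)/def2-SVP in the gas phase. And then comes a 4.9 kcal/mol reaction energy in electronic energy between the separate, relaxed molecules of the two sides at M06-2X/def2-TZVP//B3LYP-D3(BJ)/def2-SVP in the gas phase.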